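`O=[S@@:5]1[CH2:4][CH:2]=[CH:9][CH2:8][O:7]1>>O=[S:5]=[O:7].[CH2:4]=[CH:2][CH:9]=[CH2:8]`

`COc1ccc([C:2]2=[CH:9][CH2:8][O:7][S@@:5](=O)[CH2:4]2)cc1>>COc1ccc([C:2]([CH:9]=[CH2:8])=[CH2:4])cc1.O=[S:5]=[O:7]`

The two reactions drawn here belong to one class: read from left to right, each is a retro-hetero-Diels-Alder loss of sulfur dioxide from a sultine to a diene.

Same in both: a six-membered ring of S5, C4, C2, C9, C8 and O7, with one ring double bond, C2-C9. S5 is the sulfur. It is bonded to C4 and to the ring oxygen O7, and it also carries an unlabelled oxygen outside the ring, doubly bonded, which stays on S5 in the product. C4 is the ring methylene on sulfur, C8 the ring methylene on oxygen.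

Two bonds break, C4-S5 and C8-O7, in the same step, and no new pair of atoms becomes linked. Among the bonds that stay, C4-C2, C9-C8 and O7-S5 each rise to a double bond, and C2-C9 drops to a single bond.

The one change is the group on C2. In the hydrogen member C2 carries a hydrogen; in the 4-methoxyphenyl member it carries a benzene ring with a methoxy group para to the point of attachment. Neither breaking bond touches C2: it stands next to C4, whose bond to S5 breaks, and two bonds from C8, through C9.

Each reaction gives two molecules. One is sulfur dioxide, made of S5, O7 and the outer oxygen. The other is an open-chain diene on the four carbons C4, C2, C9 and C8, with only hydrogens in the hydrogen member and with the aryl group on C2 in the 4-methoxyphenyl member.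

The two barriers have the same kind of zero: the reactant at its lowest located minimum; the numbers compared are electronic energies at B3LYP-D3(BJ)/def2-SVP; no structure is optimised anew in the solvent model: the geometries are the gas-phase ones; gaps of 1.0 kcal/mol or less are left uncalled.

In the gas phase, the hydrogen member has a barrier of 21.2 kcal/mol and the 4-methoxyphenyl member one of 20.0 kcal/mol: the two lie 1.2 kcal/mol apart, and the 4-methoxyphenyl member has the lower barrier.

In a conductor-like polarizable continuum model of toluene one finds a barrier of 21.5 kcal/mol for the hydrogen member and of 20.0 kcal/mol for the 4-methoxyphenyl member; the gap is 1.5 kcal/mol, and the lower barrier is the 4-methoxyphenyl member's.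

Going from the gas phase to the conductor-like model of toluene, the barrier of the hydrogen member moves by +0.3 kcal/mol, that of the 4-methoxyphenyl member by 0.0 kcal/mol; the 4-methoxyphenyl member's barrier less the hydrogen member's makes a gap of -1.2 kcal/mol before the change and of -1.5 kcal/mol after, a move of 0.3 kcal/mol.

Over 240 counted pairs, made of 221 reactions of this class, a barrier's move has a median size of 0.3 kcal/mol, a gap's move one of 0.2 kcal/mol, and eight of ten gaps move by no more than 0.4 kcal/mol; counted over the 117 pairs whose gap is called in the gas phase: the same order in the conductor-like model of toluene in 112, the other order in none, too close to call in 5; this pair is among those counted.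

When a further pair of the class is taken up, the gap in the conductor-like model of toluene is usually found within 0.4 kcal/mol of the gap in the gas phase; a single barrier moves further, though by less than twice as much: 0.3 kcal/mol in the median against 0.2 kcal/mol; none of these numbers says how accurate the continuum model is.

This pair's gap moves by 0.3 kcal/mol, within the allowance of 0.4 kcal/mol; the 4-methoxyphenyl member has the lower barrier in the gas phase and in the conductor-like model of toluene alike: the order holds.

How often such an estimate holds was counted on some computed cases of the class; for further cases it may hold less often.

The members are compared by their exo transition states, and the endo ones are left out.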